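`CO/[C:9]([CH:6]=[CH2:1])=[CH:4]/[C:5](C)=[C:7]=O`

One group is all that separates our two molecules: C9 carries a methoxy group in `CO/[C:9]([CH:6]=[CH2:1])=[CH:4]/[C:5](C)=[C:7]=O` and a 4-bromophenyl group in `C[C:5](/[CH:4]=[C:9](/c1ccc(Br)cc1)[CH:6]=[CH2:1])=[C:7]=O`. Let us draw the step for the methoxy member, `CO/[C:9]([CH:6]=[CH2:1])=[CH:4]/[C:5](C)=[C:7]=O>>CO[C:9]1=[CH:6][CH2:1][C:7](=O)[C:5](C)=[CH:4]1`, and then for the 4-bromophenyl member, `C[C:5](/[CH:4]=[C:9](/c1ccc(Br)cc1)[CH:6]=[CH2:1])=[C:7]=O>>C[C:5]1=[CH:4][C:9](c2ccc(Br)cc2)=[CH:6][CH2:1][C:7]1=O`. C7, which holds the oxygen, is joined to the methylene end C1, and C7-C1 is the one new bond. Each product holds a new six-membered ring.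

Where does the changed group sit relative to that bond? C9 is neither end of it. C6 stands between C9 and C1, while C5 and C4 stand between C9 and C7. Around the ring, we also redraw the rest: C7-C5 and C6-C1 drop to single bonds, and C5-C4 rises to a double bond. C4-C9 drops to a single bond and C9-C6 rises to a double bond, and these two meet at the carbon that carries the group.

So we have three questions on the board. What does exchanging one group for the other do to the barrier? How long is the forming bond at each saddle point? Where does each step end?

The setting, unless another is named: electronic energy, ωB97M-V/def2-TZVP//B3LYP-D3(BJ)/def2-SVP, the gas phase, with a barrier measured from the minimum at the reactant end of the path. Setting the two groups on C9 side by side, from the 4-bromophenyl member to the methoxy member the barrier in electronic energy above the minimum at the reactant end of the path at ωB97M-V/def2-TZVP//B3LYP-D3(BJ)/def2-SVP in the gas phase goes up by 2.8 kcal/mol, from 10.0 kcal/mol to 12.8 kcal/mol.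

Now we turn to the two saddle points, and our wording needs one convention: by bond order is meant the Wiberg bond order in the IAO basis, at B3LYP-D3(BJ)/def2-SVP. Along the path, the transition state is early in both members. The bond to look at is the one that forms, and the optimised structures put its two lengths side by side: C7-C1 at the transition state of the 4-bromophenyl member, 2.23 Å, and that bond at the transition state of the methoxy member, 2.21 Å, are about the same.

Then we go to the end of the path, where the reaction energy in electronic energy between the minima at the two ends of the path at ωB97M-V/def2-TZVP//B3LYP-D3(BJ)/def2-SVP in the gas phase for the methoxy member, -30.9 kcal/mol, is higher than that for the 4-bromophenyl member, -33.5 kcal/mol.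

We finish with the barriers at the level used for the geometries. The methoxy member has an 8.4 kcal/mol barrier in electronic energy above the minimum at the reactant end of the path at B3LYP-D3(BJ)/def2-SVP in the gas phase for the methoxy member. The 4-bromophenyl member shows a 6.4 kcal/mol barrier in electronic energy above the minimum at the reactant end of the path at B3LYP-D3(BJ)/def2-SVP in the gas phase for the 4-bromophenyl member.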